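`C[N:4]([C:8](C(F)(F)F)=[O:7])[Si:2](C)(C)C`

Read the structures first. N4 carries three groups: a methyl group, a trimethylsilyl group through Si2, and the carbonyl carbon C8. C8 carries O7 by a double bond, plus a trifluoromethyl group. So the silicon stands on nitrogen, and O7 stands on the atom next to that nitrogen.

The reaction as drawn: `C[N:4]([C:8](C(F)(F)F)=[O:7])[Si:2](C)(C)C>>C/[N:4]=[C:8](\C(F)(F)F)[O:7][Si:2](C)(C)C`. Reading across, Si2-O7 forms and Si2-N4 breaks. N4-C8 rises to a double bond and C8-O7 drops to a single bond. The methyl group stays on N4 and the trifluoromethyl group stays on C8. As drawn, from left to right, this step is a 1,3-shift of a silyl group from nitrogen to oxygen.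

The saddle point and the minima on both sides were optimised at B3LYP-D3(BJ)/def2-SVP, in gas phase. Every other level in these notes is a single point on those geometries. Open questions for my later self: how high is the saddle point above the reactant, what does each other level do to that height, and what energy separates the two sides?

From here on, what follows is electronic energy at B3LYP-D3(BJ)/def2-SVP in the gas phase wherever nothing else is named, with each barrier counted from the reactant at its lowest located minimum.

Start with the shifts. Take the dispersion term away from the geometry's own level and what remains is B3LYP/def2-SVP. At B3LYP-D3(BJ)/def2-SVP, in electronic energy, the D3(BJ) dispersion term moves the barrier, counted from the reactant at its lowest located minimum, by 1.0 kcal/mol, which counts as about the same. Next the basis set changes and the rest of the name stays: set against B3LYP-D3(BJ)/def2-SVP, B3LYP-D3(BJ)/def2-TZVP//B3LYP-D3(BJ)/def2-SVP moves the barrier, counted from the reactant at its lowest located minimum, by 0.5 kcal/mol, which counts as about the same, both in electronic energy in the gas phase. Now both parts of the name change: set against B3LYP-D3(BJ)/def2-SVP, M06-2X/6-311+G(d,p)//B3LYP-D3(BJ)/def2-SVP raises the barrier, counted from the reactant at its lowest located minimum, by 1.8 kcal/mol, both in electronic energy in the gas phase. The last level changes both parts of the name again: set against B3LYP-D3(BJ)/def2-SVP, ωB97M-V/def2-TZVP//B3LYP-D3(BJ)/def2-SVP lowers the barrier, counted from the reactant at its lowest located minimum, by 1.9 kcal/mol, both in electronic energy in the gas phase.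

Now the barriers themselves, in the same order of levels, with the geometry's own level in front. On the geometries optimised at B3LYP-D3(BJ)/def2-SVP, the saddle point's and those of the minima on both sides, the barrier in electronic energy above the reactant at its lowest located minimum in the gas phase comes to 20.8 kcal/mol at B3LYP-D3(BJ)/def2-SVP, 19.8 kcal/mol at B3LYP/def2-SVP, 20.3 kcal/mol at B3LYP-D3(BJ)/def2-TZVP, 22.6 kcal/mol at M06-2X/6-311+G(d,p) and 18.9 kcal/mol at ωB97M-V/def2-TZVP.

Now the reaction energies, again in that order. For the geometry's own level the calculation has a 3.9 kcal/mol reaction energy in electronic energy between the separate, relaxed molecules of the two sides at B3LYP-D3(BJ)/def2-SVP in the gas phase. Leaving out the dispersion term gives a 1.8 kcal/mol reaction energy in electronic energy between the separate, relaxed molecules of the two sides at B3LYP/def2-SVP//B3LYP-D3(BJ)/def2-SVP in the gas phase. With the basis set changed, the figure is a 2.1 kcal/mol reaction energy in electronic energy between the separate, relaxed molecules of the two sides at B3LYP-D3(BJ)/def2-TZVP//B3LYP-D3(BJ)/def2-SVP in the gas phase. The next entry in my notes is a 3.8 kcal/mol reaction energy in electronic energy between the separate, relaxed molecules of the two sides at M06-2X/6-311+G(d,p)//B3LYP-D3(BJ)/def2-SVP in the gas phase. Last comes a 2.1 kcal/mol reaction energy in electronic energy between the separate, relaxed molecules of the two sides at ωB97M-V/def2-TZVP//B3LYP-D3(BJ)/def2-SVP in the gas phase.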